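`[OH+]=C([CH:2]=[CH2:8])/[C:3](F)=[CH:5]/Cl`

Bonds to make and break, by label: C8-C5, C8-C2 and C3-C5, all in `[OH+]=C([CH:2]=[CH2:8])/[C:3](F)=[CH:5]/Cl>>OC1=[C:3](F)[C@@H:5](Cl)[CH2:8][CH+:2]1`. The step drawn here, read from left to right, is a Nazarov cyclisation.

The reactant is an open-chain cation, a protonated ketone. Its central carbon carries no label. That carbon is double-bonded to an oxygen holding one hydrogen and the formal positive charge, and it joins two alkene arms. One arm is a plain vinyl group: C2 carries one hydrogen and is double-bonded to C8, a methylene end. The other arm has the halogens: C3 carries fluorine and is double-bonded to C5, and C5 carries chlorine and one hydrogen. Reading along the backbone gives a chain of five carbons: C8, C2, the central carbon, C3, C5. Its two ends are C8 and C5, so joining them closes a ring.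

Three bonds on my list change. C8-C5 forms, as a new single bond. C8-C2 drops to a single bond. C3-C5 drops to a single bond. No atom leaves, and no bond breaks outright: the product has the same atoms as the reactant.

The product is a five-membered carbon ring, closed by C8-C5. The central carbon now bears a neutral hydroxyl group and is double-bonded to C3, which still bears fluorine. C5 is drawn as a stereocentre with chlorine and one hydrogen, C8 is a ring methylene, and C2 bears one hydrogen and the formal positive charge.

The geometries come from B3LYP-D3(BJ)/def2-SVP; the barriers, electronic energies in the gas phase, count from the reactant at its lowest located minimum. The barrier of this step: 23.1 kcal/mol at B3LYP-D3(BJ)/def2-SVP; 22.9 kcal/mol at B3LYP-D3(BJ)/def2-TZVP; the move, -0.2 kcal/mol. Of its class 133 steps are computed alike: for them that move has a median of -0.4 kcal/mol, and eight of ten lie between -1.4 kcal/mol and +0.2 kcal/mol: this step lies inside that span. The class's median move, -0.4 kcal/mol, is small: what counts on a next step of this class computed alike is the allowance: the barrier at B3LYP-D3(BJ)/def2-SVP with the median added came within 1.0 kcal/mol of the barrier at B3LYP-D3(BJ)/def2-TZVP in eight of ten or more of these steps. For this step the sum is 22.7 kcal/mol and the barrier at B3LYP-D3(BJ)/def2-TZVP 22.9 kcal/mol: 0.2 kcal/mol apart, within the allowance; without the median added the miss is 0.2 kcal/mol; this step is one of the 133 steps counted.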